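`c1ccc([C:3]([CH:7]=[C:5]=[O:10])=[O:6])cc1.FC(F)(F)[C:2](C(F)(F)F)=[O:1]`

Let us put the two reactions side by side on the board and look at the single change between them: one group on C3. The phenyl member is drawn as `c1ccc([C:3]([CH:7]=[C:5]=[O:10])=[O:6])cc1.FC(F)(F)[C:2](C(F)(F)F)=[O:1]>>FC(F)(F)[C:2]1(C(F)(F)F)[O:6][C:3](c2ccccc2)=[CH:7][C:5](=[O:10])[O:1]1`. In the chloro member a chlorine atom stands on C3 in place of the phenyl group, which gives `O=C=CC(=O)Cl`, and the second reactant stays `O=C(C(F)(F)F)C(F)(F)F`. Everything else in the two drawings is identical.

Now we read the bonds off the drawing. Two bonds form, O6-C2 and C5-O1, and the product as drawn holds a six-membered ring. C3-C7 rises to a double bond and O6-C3 drops to a single bond. C7-C5 and C2-O1 each drop to a single bond as well. C3 forms no new bond of its own, though both its bonds to O6 and C7 change. The varied group therefore sits on an atom directly next to O6, an atom that gains a bond, while C5 lies beyond C7.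

Two questions go on the board. What does this one exchange do to the barrier? And what differs between the two transition states, bond by bond?

The barrier comes first, and for that we fix our terms. The level is ωB97M-V/def2-TZVP//B3LYP-D3(BJ)/def2-SVP in the gas phase and the energies are given in electronic energy, unless something else is named; a barrier is counted from the separated molecules. In the calculation, going from the chloro member to the phenyl member lowers the barrier in electronic energy above the separated molecules at ωB97M-V/def2-TZVP//B3LYP-D3(BJ)/def2-SVP in the gas phase by 7.0 kcal/mol, from 5.6 kcal/mol to -1.4 kcal/mol.

Now we turn to the transition states, and we fix one more term. By bond order is meant the Wiberg bond order in the IAO basis, at B3LYP-D3(BJ)/def2-SVP. O6 is the neighbour of C3. The bond to ask about next is O6-C2. How far has it come? The calculation finds that the share of its change in bond order that O6-C2 has made at the transition state of the phenyl member, 30%, is smaller than that at the transition state of the chloro member, 36%.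

Then we take C5-O1, the new bond at the other end of the chain. Here too we compare the two structures: the share of its change in bond order that C5-O1 has made at the transition state of the phenyl member, 16%, is smaller than that at the transition state of the chloro member, 29%. We write the mean beside these two entries: the mean share of their change in bond order that the two forming bonds have made at the transition state of the chloro member, 33%, is larger than that at the transition state of the phenyl member, 23%. For the place of these saddle points on the path, the transition state is early in both members.

How evenly do the two new bonds change? In the optimised structures, the synchronicity at the transition state of the phenyl member, 0.70, is smaller than that at the transition state of the chloro member, 0.88.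

Where does each step end? For the two products, the reaction energy in electronic energy between the separate, relaxed molecules of the two sides at ωB97M-V/def2-TZVP//B3LYP-D3(BJ)/def2-SVP in the gas phase for the phenyl member, -33.2 kcal/mol, is lower than that for the chloro member, -20.9 kcal/mol. We add a line on the board for the same pair: the barrier in electronic energy above the separated molecules at B3LYP-D3(BJ)/def2-SVP in the gas phase for the phenyl member, -7.9 kcal/mol, is lower than that for the chloro member, 0.2 kcal/mol.

Does the share of C5-O1 go along with the barrier here?

In this pair the lower barrier in electronic energy above the separated molecules at ωB97M-V/def2-TZVP//B3LYP-D3(BJ)/def2-SVP in the gas phase goes with the smaller share of its change in bond order that C5-O1 has made at the transition state.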